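`C=[CH:2][O:8]C(C)O.[O:1]=[CH2:9]`

The ring to keep in mind: at the saddle point of this step the reacting atoms C2, O8, C9 and O1 form a ring of four. Now the structures on either side. In `C=[CH:2][O:8]C(C)O`, C2 is the inner carbon of the vinyl group and is bonded to O8, and O8 carries the carbon with the methyl and hydroxyl groups. The partner is formaldehyde, `[CH2:9]=[O:1]`, with its double bond C9-O1. The product `C=[CH:2][O:1][CH2:9][O:8]C(C)O` has the chain C2, O1, C9, O8: the formaldehyde unit has gone into the old link between C2 and O8. So C2-O8 breaks, C9-O8 forms, C2-O1 forms, and C9-O1 drops to a single bond. Two bonds form and one breaks, in the same step. The vinyl group and the hydroxyl group stay as drawn.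

The saddle point and the minima on both sides were optimised at B3LYP-D3(BJ)/def2-SVP in the gas phase, and every other level below is a single point on those geometries. Two things are open, and I want them written down. How high does the saddle point lie above the two separate molecules? And how far does that number differ from level to level?

Energies are given in electronic energy at B3LYP-D3(BJ)/def2-SVP in the gas phase, unless something else is named, and a barrier is counted from the separated molecules. On that footing the calculation has a barrier of 57.5 kcal/mol in electronic energy above the separated molecules at B3LYP-D3(BJ)/def2-SVP in the gas phase. On those same geometries, with the basis set unchanged, the next entry is a barrier of 62.2 kcal/mol in electronic energy above the separated molecules at B3LYP/def2-SVP//B3LYP-D3(BJ)/def2-SVP in the gas phase. On the other basis set, one functional at a time, the first entry is a barrier of 58.8 kcal/mol in electronic energy above the separated molecules at M06-2X/def2-TZVP//B3LYP-D3(BJ)/def2-SVP in the gas phase. The second functional on that basis set gives a barrier of 57.8 kcal/mol in electronic energy above the separated molecules at ωB97M-V/def2-TZVP//B3LYP-D3(BJ)/def2-SVP in the gas phase.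

Now the shifts against the geometry's own level, in the same order. For the entry on the unchanged basis set, going from B3LYP-D3(BJ)/def2-SVP to B3LYP/def2-SVP//B3LYP-D3(BJ)/def2-SVP, in electronic energy in the gas phase, raises the barrier, counted from the separated molecules, by 4.7 kcal/mol. For the first entry on the other basis set, going from B3LYP-D3(BJ)/def2-SVP to M06-2X/def2-TZVP//B3LYP-D3(BJ)/def2-SVP, in electronic energy in the gas phase, raises the barrier, counted from the separated molecules, by 1.3 kcal/mol. And for the second entry there, going from B3LYP-D3(BJ)/def2-SVP to ωB97M-V/def2-TZVP//B3LYP-D3(BJ)/def2-SVP, in electronic energy in the gas phase, moves the barrier, counted from the separated molecules, by 0.3 kcal/mol, which counts as about the same.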